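Bonds to make in `C[C:7]#[N+:1][N-:2]c1ccccc1.CO[C:8]#[CH:9]>>CO[c:8]1[c:7](C)[n:1][n:2](-c2ccccc2)[cH:9]1`: C7-C8 and N2-C9, two new bonds. Nothing drawn breaks outright; C7-N1 and C8-C9 are triple bonds on the left and ring bonds on the right.

As drawn, from left to right, this step is a 1,3-dipolar cycloaddition of a nitrile imine to an alkyne.

Reading the left side: C7 carries the methyl group and N2 the phenyl ring, with a formal plus on N1 and a formal minus on N2. In the alkyne, C8 carries the methoxy group and C9 its hydrogen. On the right, C7 is joined to C8 and N2 to C9, so the five-membered ring runs C7, N1, N2, C9, C8. The methoxy-bearing carbon ends up next to the methyl-bearing one.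

Note to self: the saddle point and the minima on both sides were optimised at B3LYP-D3(BJ)/def2-SVP in the gas phase, and each other level here is a single point on those geometries. Open questions: how high is the barrier at that level, and how far does the number differ at the others? What does the reaction energy do from level to level?

Convention for these notes: energies are given in electronic energy at B3LYP-D3(BJ)/def2-SVP in the gas phase and a barrier is counted from the complex of the two partners, unless something else is named.

Shifts come before values. Start with the dispersion term: at B3LYP-D3(BJ)/def2-SVP, in electronic energy, the D3(BJ) dispersion term moves the barrier, counted from the complex of the two partners, by 0.5 kcal/mol: the two values count as about the same. Now the basis sets. From B3LYP-D3(BJ)/def2-SVP to B3LYP/6-31G(d)//B3LYP-D3(BJ)/def2-SVP the barrier, counted from the complex of the two partners, falls by 2.1 kcal/mol (this shift includes the effect of dropping the dispersion correction); both barriers are in electronic energy in the gas phase. Then, from B3LYP-D3(BJ)/def2-SVP to B3LYP-D3(BJ)/def2-TZVP//B3LYP-D3(BJ)/def2-SVP the barrier, counted from the complex of the two partners, moves by 0.0 kcal/mol: the two values count as about the same; both barriers are in electronic energy in the gas phase. Finally, from B3LYP-D3(BJ)/def2-SVP to M06-2X/def2-TZVP//B3LYP-D3(BJ)/def2-SVP the barrier, counted from the complex of the two partners, rises by 2.7 kcal/mol; both barriers are in electronic energy in the gas phase.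

Now the values themselves, in the same order. The starting point for this saddle point is a 12.5 kcal/mol barrier at B3LYP-D3(BJ)/def2-SVP in the gas phase, in electronic energy, above the complex of the two partners. Next comes a 12.0 kcal/mol barrier at B3LYP/def2-SVP//B3LYP-D3(BJ)/def2-SVP in the gas phase, in electronic energy, above the complex of the two partners. After that comes a 10.4 kcal/mol barrier at B3LYP/6-31G(d)//B3LYP-D3(BJ)/def2-SVP in the gas phase, in electronic energy, above the complex of the two partners. The list continues with a 12.5 kcal/mol barrier at B3LYP-D3(BJ)/def2-TZVP//B3LYP-D3(BJ)/def2-SVP in the gas phase, in electronic energy, above the complex of the two partners. Then the same saddle point carries a 15.2 kcal/mol barrier at M06-2X/def2-TZVP//B3LYP-D3(BJ)/def2-SVP in the gas phase, in electronic energy, above the complex of the two partners. The remaining entry is an 11.5 kcal/mol barrier at PBE0-D3(BJ)/def2-TZVP//B3LYP-D3(BJ)/def2-SVP in the gas phase, in electronic energy, above the complex of the two partners.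

Now the reaction energies, levels in the same order. The geometry's own level has a -102.7 kcal/mol reaction energy at B3LYP-D3(BJ)/def2-SVP in the gas phase, in electronic energy, between the minima at the two ends of the path. Next comes a -102.5 kcal/mol reaction energy at B3LYP/def2-SVP//B3LYP-D3(BJ)/def2-SVP in the gas phase, in electronic energy, between the minima at the two ends of the path, then a -104.0 kcal/mol reaction energy at B3LYP/6-31G(d)//B3LYP-D3(BJ)/def2-SVP in the gas phase, in electronic energy, between the minima at the two ends of the path. The list continues with a -97.2 kcal/mol reaction energy at B3LYP-D3(BJ)/def2-TZVP//B3LYP-D3(BJ)/def2-SVP in the gas phase, in electronic energy, between the minima at the two ends of the path. The remaining two entries are a -102.3 kcal/mol reaction energy at M06-2X/def2-TZVP//B3LYP-D3(BJ)/def2-SVP in the gas phase, in electronic energy, between the minima at the two ends of the path and a -109.3 kcal/mol reaction energy at PBE0-D3(BJ)/def2-TZVP//B3LYP-D3(BJ)/def2-SVP in the gas phase, in electronic energy, between the minima at the two ends of the path.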